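The bonds to ask about are four, and they stand in the reaction as drawn, `Clc1ccc(-[c:3]2nc[cH:1][n:5][n:8]2)cc1.CCO[C:9]#[CH:7]>>CCO[c:9]1[c:3](-c2ccc(Cl)cc2)nc[cH:1][cH:7]1.[N:5]#[N:8]`: C3-C9 and C1-C7 form, C3-N8 and N5-C1 break. What do the structures themselves tell? In `Clc1ccc(-[c:3]2nc[cH:1][n:5][n:8]2)cc1` the six-membered ring holds three nitrogen atoms, N5 and N8 are bonded to each other, and the chlorophenyl group stands on C3. In `[CH:7]#[C:9]OCC` the ethoxy group stands on C9, and C7 is the terminal carbon with its hydrogen. C9 becomes bonded to C3 and C7 to C1, so a new six-membered ring closes with one nitrogen left in it, and N5 and N8 leave as dinitrogen. In `CCOc1cccnc1-c1ccc(Cl)cc1` the ethoxy group stands on the carbon next to the one bearing the chlorophenyl group.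

The step drawn here, read from left to right, is a Diels-Alder reaction of a triazine or pyridazine with an alkyne in which dinitrogen leaves in the same kinetic step. From the saddle point the path followed at this level leads down to the aromatic ring and dinitrogen and passes the bicyclic adduct's geometry without stopping at a minimum.

Before any number, where do the geometries come from? The saddle point and the minima on both sides were optimised at B3LYP-D3(BJ)/def2-SVP in the gas phase; M06-2X/def2-TZVP and ωB97X-D/def2-TZVP are single points on those geometries. Two questions stay open: what does a change of level do to the barrier, and how high is the barrier at each level? What follows is electronic energy at B3LYP-D3(BJ)/def2-SVP in the gas phase wherever nothing else is named, with each barrier counted from the separated molecules.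

What does the change to the first single-point level do to the barrier? From B3LYP-D3(BJ)/def2-SVP to M06-2X/def2-TZVP//B3LYP-D3(BJ)/def2-SVP the barrier, counted from the separated molecules, rises by 6.5 kcal/mol; both barriers are in electronic energy in the gas phase. And the change to the second single-point level? From B3LYP-D3(BJ)/def2-SVP to ωB97X-D/def2-TZVP//B3LYP-D3(BJ)/def2-SVP the barrier, counted from the separated molecules, rises by 7.1 kcal/mol; both barriers are in electronic energy in the gas phase.

A shift alone leaves the height open. What are the barriers themselves? On the geometries optimised at B3LYP-D3(BJ)/def2-SVP, the saddle point's and those of the minima on both sides, the barrier in electronic energy above the separated molecules in the gas phase comes to 18.4 kcal/mol at B3LYP-D3(BJ)/def2-SVP, 24.9 kcal/mol at M06-2X/def2-TZVP and 25.5 kcal/mol at ωB97X-D/def2-TZVP.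

One more thing has to be known: what energy separates the two ends of the step, the separate molecules on the left and those on the right? With the geometry's own level comes a reaction energy between the separate, relaxed molecules of the two sides, in electronic energy at B3LYP-D3(BJ)/def2-SVP in the gas phase that comes to -103.2 kcal/mol. The first single point brings a reaction energy between the separate, relaxed molecules of the two sides, in electronic energy at M06-2X/def2-TZVP//B3LYP-D3(BJ)/def2-SVP in the gas phase that comes to -103.9 kcal/mol. The second single point brings a reaction energy between the separate, relaxed molecules of the two sides, in electronic energy at ωB97X-D/def2-TZVP//B3LYP-D3(BJ)/def2-SVP in the gas phase that comes to -104.5 kcal/mol.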